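What could the forecaster see, and what not? It saw the drawn structures and the bonds that change: `[NH+:6]1(CCCC1)[C@@](OCC(F)(F)F)([C@H](Nc1ccc(c(c1)C)C)CC(=O)c1ccccc1)[O-:5].c1c[nH:3][c:2](=[O:1])cc1>>[N:6]1(CCCC1)[C@]([C@H](Nc1ccc(C)c(C)c1)CC(=O)c1ccccc1)(OCC(F)(F)F)[OH:5].[OH:1][c:2]1cccc[n:3]1`. Every number of the calculation stayed out of its sight.

What happens here is a proton relay by way of 2-pyridone which converts a zwitterionic tetrahedral adduct into the neutral form.

The substrate carries O5 with a negative charge and N6 with a positive charge and H6, both on one tetrahedral carbon. The pyridone holds H3 on its ring nitrogen N3 and has O1 doubly bonded to C2. Between the two sides O5-H3 and H6-O1 form, while N6-H6 and N3-H3 break.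

What would a barrier depend on? To the forecaster, on how strongly the step is driven. The forecaster reasoned that the charge-separated reactant would be very unstable. O5 should be a strong base, and the proton on N6 should be strongly acidic. The forecaster concluded that collapse to the neutral species should be strongly downhill, despite a small cost for the pyridine tautomer, which it took for the less favoured one, probably wrongly, as in the gas phase that tautomer is slightly the more stable. Does that allow a guess at the barrier? The forecaster judged that a relay with such a drive should have a low barrier. The forecaster argued that zero-point and thermal corrections should erode it further.

And what would the lengths depend on? To the forecaster, on where the transition state lies. The forecaster reasoned that the driving force should favour an early transition state. N3-H3 should then be only moderately stretched, and O5-H3 should remain the longer of the two.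

Each of these claims needs a number.

The structures and energies were taken from a neural network potential named OrbMol v2.

Gas-phase free energy (298 K, 1 atm, low modes treated after Grimme) is meant, counted from the minimum at the start of the path, unless noted; in that minimum the molecules lie together as one complex.

How high is the climb? The calculation arrives at a barrier of 2.1 kcal/mol. The blind forecast of 2.5 kcal/mol for the barrier turned out 0.4 kcal/mol too high. A single starting conformer stands behind the barrier.

What does the step give or cost overall? The computed value is a reaction energy of 0.1 kcal/mol from one end of the path to the other, with the products still together as one complex. At this level, and from complex to complex, the step is about thermoneutral, not strongly downhill as the forecaster had guessed.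

Energies alone leave the bonds unexamined, and for those a measure has to be named. The bond orders are Wiberg's, computed with GFN2-xTB.

What has to be known about H6 in the transition state? Its two bonds show a bond order of 0.42 for N6-H6 at the transition state and a bond order of 0.45 for H6-O1. In the geometries, H6 has N6-H6 of length 1.05 Å at the reactant end of the path and N6-H6 at 1.28 Å at the saddle point. Its new partner O1 shows H6-O1 measuring 1.21 Å at the saddle point and H6-O1 at 1.00 Å at the product end. Does the pyridone ring register the change? Just outside that ring there is a bond order of 1.30 for O1-C2 at the saddle.

That leaves H3, the proton on which both length guesses rest. Its bond orders come to a bond order of 0.47 for N3-H3 and a bond order of 0.41 for O5-H3. What about the distances? Its bond to N3 comes with N3-H3 measuring 1.04 Å at the start of the path and N3-H3 at 1.25 Å in the transition structure. The guess of 1.20 Å for N3-H3 was 0.05 Å too short.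

On the other side of H3 stands O5, where the computation finds an O5-H3 length of 1.00 Å at the product end and O5-H3 at 1.23 Å at the saddle point. The forecast of 1.33 Å for O5-H3 turned out 0.10 Å too long. The potential aims to copy ωB97M-V in def2-TZVPD. To agree with DFT on steps of this kind, the energy of the saddle point was lowered by three tenths of a kcal/mol.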